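`C[C:7](C)=[NH:3].CO[C:1](=O)[O:9]C`

On one side stands an imine carbon, C7, which carries two methyl groups and is doubly bonded to N3; N3 carries one hydrogen. On the other side stands a carbonate carbon, C1, which carries a doubly bonded oxygen and two methoxy groups, and O9 is the oxygen of one of those methoxy groups. C7 has no hydrogen on it, and every neighbour of C1 is an oxygen. The reaction as drawn is `C[C:7](C)=[NH:3].CO[C:1](=O)[O:9]C>>CO[C:1](=O)[NH:3][C:7](C)(C)[O:9]C`.

Which bonds have to change? Reading the two sides against each other, N3-C1 forms, C7-O9 forms, C1-O9 breaks, and C7-N3 drops to a single bond. The methoxy group on O9 thus leaves C1 for C7, while the other methoxy group and the doubly bonded oxygen stay on C1. Counting the atoms that take part, N3, C1, O9 and C7 make up a ring of four atoms in the transition state.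

What should happen on the way there? From the structures the forecaster reasoned that N3 would be the most nucleophilic site and C1 the only good acceptor. It expected N3-C1 to develop first. Only once that bond was well on its way should O9 loosen from C1 and swing toward C7. The forecaster pictured a path that would split into a nucleophilic addition phase and a methoxy shift phase, with the saddle around the middle. The forecaster judged that the badly angled ring would push the barrier up, and it reasoned that two donating methoxy groups would leave C1 a weak electrophile.

Energies and bond orders along the path need a common footing. Unless something else is named, an energy here is an electronic energy at B3LYP-D3(BJ)/def2-SVP in the gas phase, and a barrier is counted from the complex of the two partners. The bond orders are of Wiberg's kind, in the IAO basis.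

Three distances carry the story: N3-C1 at the nitrogen, C1-O9 at the carbonate carbon, and C7-O9 between the imine carbon and the migrating oxygen. Take a point in the interior of the stretch, where all three can be read side by side. At 50% of the stretch of the path in which the bonds change the electronic energy at B3LYP-D3(BJ)/def2-SVP in the gas phase is 44.0 kcal/mol above the complex of the two partners, with N3-C1 at 1.54 Å (bond order 0.76), C7-O9 at 2.31 Å (0.13), C1-O9 at 1.74 Å (0.53).

Where does the transition state lie? The transition state lies at 55% of the stretch of the path in which the bonds change. The blind forecast that the transition state would be central holds: judged by how far the bond changes have come, the transition state is central.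

How high is it? The climb to the transition state comes out as a 44.6 kcal/mol barrier in electronic energy above the complex of the two partners at B3LYP-D3(BJ)/def2-SVP in the gas phase, beside a 47.9 kcal/mol barrier in electronic energy above the complex of the two partners at ωB97M-V/def2-TZVP//B3LYP-D3(BJ)/def2-SVP in the gas phase. For the height, the blind forecast of 40.0 kcal/mol for the barrier in electronic energy above the complex of the two partners at B3LYP-D3(BJ)/def2-SVP in the gas phase was 4.6 kcal/mol too low.

Do the bonds change together or one after the other? Each bond has its own mark on the stretch. N3-C1 reaches half of its change at 35% of the stretch of the path in which the bonds change, and C7-O9 reaches half of its change at 70% of that stretch. Along the path C7-O9 lags behind N3-C1. Turning to the two bonds at C1, the blind forecast that N3-C1 would change before C1-O9 along the path has the numbers leaning in its favour: they put N3-C1 ahead, though not by enough on every measure for a firm call. The forecast that the path would run in two stages does not hold: the path has a single stage.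

One more point remains, toward the close of the stretch. The atoms to look at there are again N3, C1, O9 and C7. At 99% of the stretch of the path in which the bonds change the electronic energy at B3LYP-D3(BJ)/def2-SVP in the gas phase is 7.1 kcal/mol above the complex of the two partners, with N3-C1 at 1.40 Å (bond order 1.05), C7-O9 at 1.49 Å (0.89), C1-O9 at 2.36 Å (0.02). The point at 99% of that stretch is not the path's end: its energy stands 18.6 kcal/mol above the minimum at the product end of the path. The step has a reaction energy in electronic energy between the minima at the two ends of the path at B3LYP-D3(BJ)/def2-SVP in the gas phase that comes to -11.5 kcal/mol.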